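`CC[N:9]=[N+:7]=[N-:3].COC(=O)C[C:2]#[CH:1]`

Five atoms, N9, N7, N3, C2 and C1, form the ring in which the bonds change in `CC[N:9]=[N+:7]=[N-:3].COC(=O)C[C:2]#[CH:1]>>CC[n:9]1[n:7][n:3][c:2](CC(=O)OC)[cH:1]1`. The step drawn here, read from left to right, is a 1,3-dipolar cycloaddition of an azide to an alkyne. The azide `CC[N:9]=[N+:7]=[N-:3]` contributes three of these atoms as a chain of nitrogens: N9 carries the ethyl group, N7 bears the formal positive charge, and N3 is the terminal nitrogen with the formal negative charge. The alkyne `[CH:1]#[C:2]CC(=O)OC` contributes the other two: C1 is the terminal carbon with its hydrogen, and C2 is the inner carbon of the triple bond, joined to a methylene group that links it to the methyl ester. In the product `CC[n:9]1[cH:1][c:2](CC(=O)OC)[n:3][n:7]1` these same atoms make up the ring of a triazole: the ethyl group stays on N9, the hydrogen stays on C1, and the side chain with the ester group stays on C2, next to N3.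

Two bonds form, N9-C1 and N3-C2, and each joins an end of the nitrogen chain to one carbon of the alkyne. N9-N7 and N7-N3 are drawn as double bonds in the azide, and C1-C2 is drawn as a triple bond in the alkyne; in the product each of these stands in the ring. The drawing fixes the connections at the two ends; the course between them is a matter for the calculation.

What follows is electronic energy at B3LYP-D3(BJ)/def2-SVP in the gas phase, with each barrier counted from the complex of the two partners, wherever nothing else is named. Throughout, by bond order is meant the Wiberg bond order in the IAO basis. On the path, the pair to watch is N9 with C1 at one end of the chain and N3 with C2 at the other. 26% into the stretch of the path in which the bonds change, the electronic energy at B3LYP-D3(BJ)/def2-SVP in the gas phase stands at 21.1 kcal/mol above the complex of the two partners; N9-C1 is 2.21 Å long (bond order 0.24), N3-C2 is 2.27 Å long (0.23). Where does the transition state lie? The transition state is reached at 29% of the stretch of the path in which the bonds change. At the transition state the two forming bonds stand, on average, at 21% of their change in bond order; under 40% counts as early and over 60% as late, so it is early; the per cent of the stretch measures something else, the place on the way. How high is the barrier? The calculation gives a barrier that comes to 21.2 kcal/mol in electronic energy above the complex of the two partners at B3LYP-D3(BJ)/def2-SVP in the gas phase, and beside it stands a barrier that comes to 24.2 kcal/mol in electronic energy above the complex of the two partners at ωB97M-V/def2-TZVP//B3LYP-D3(BJ)/def2-SVP in the gas phase. The path has a single stage.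

Do N9-C1 and N3-C2 change together or one after the other? Along the path N9-C1 and N3-C2 change together. N9-C1 has made half of its change by 54% of the stretch of the path in which the bonds change, and N3-C2 has made half of its change by 56% of that stretch. The two bonds to read at the next point are again N9-C1 and N3-C2. 75% into the stretch of the path in which the bonds change, the electronic energy at B3LYP-D3(BJ)/def2-SVP in the gas phase stands at 18.3 kcal/mol below the complex of the two partners; N9-C1 is 1.67 Å long (bond order 0.93), N3-C2 is 1.68 Å long (0.95). From the point at 75% of that stretch the energy has 51.0 kcal/mol yet to fall to the minimum at the product end of the path. The calculation arrives at a reaction energy of -69.3 kcal/mol in electronic energy between the minima at the two ends of the path at B3LYP-D3(BJ)/def2-SVP in the gas phase.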